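The forecaster could see the two drawn structures, the list of bonds that change, and the method to be used. It could see no energy, no distance and no bond order from the calculation.

The starting material is `C#C[C@@H](C)CC#N`, and with labels the step is `C[C@H:1]([C:6]#[CH:5])[CH2:3][C:8]#[N:4]>>C[CH:1]=[C:6]=[CH:5][N:4]=[C:8]=[CH2:3]`. C1 carries a methyl group, the alkyne arm through C6 and the methylene C3, which in turn holds the cyano group. In the product `[CH2:3]=[C:8]=[N:4][CH:5]=[C:6]=[CH:1]C` the two parts of the carbon skeleton are joined through nitrogen. C1-C3 breaks and N4-C5 forms. On paper the alkyne becomes an allene running over C1, C6 and C5, and the cyano group becomes a cumulated unit running over N4, C8 and C3. The six atoms C5, C6, C1, C3, C8 and N4 make up the ring of reacting atoms.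

The forecaster reasoned that two triple bonds would be traded for two cumulated systems at a cost in energy. It reasoned that the cyano group would give up the greater part of that stability. On the position of the saddle point, the forecaster expected a costly step to have a transition state close to the product. For the height of the barrier, the forecaster thought that the nitrogen end and the alkyne end would both have to bend away from linearity to reach each other. It expected those distortions and the loss of triple-bond character to put the barrier above that of an ordinary rearrangement of this type. The methyl group on C1 was expected to help slightly by steadying whatever character would build up at C1. For the geometry, the forecaster pictured a new bond that should already be fairly short and a breaking bond that should be stretched somewhat beyond it.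

Now to what the calculation gives, geometry first. The saddle point shows N4-C5 at 1.80 Å and C1-C3 at 2.15 Å at the transition state. For reference, the calculation has C1-C3 at 1.55 Å at the reactant end of the path, and N4-C5 at 1.42 Å at the product end of the path. The saddle point carries a single imaginary frequency of 484i cm-1, and the path has a single stage.

How far have the bonds changed at that point? A word on definitions: the charges are IAO charges and the bond orders are of Wiberg's kind, in the IAO basis, at B3LYP-D3(BJ)/def2-SVP. The calculation finds N4-C5 with a bond order of 0.54 at the transition state and C1-C3 with a bond order of 0.43. Around the rest of the ring it finds C6-C5 with a bond order of 2.27, C1-C6 with a bond order of 1.46 and C3-C8 with a bond order of 1.45. The last ring bond appears as C8-N4 with a bond order of 2.37. By the calculation, on average the two forming and breaking bonds stand at 54% of their change in bond order, and it gives a synchronicity of 0.96 at the transition state.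

What does the climb cost? The convention comes before the figures: unless something else is named, an energy here is an electronic energy at M06-2X/def2-TZVP on geometries from B3LYP-D3(BJ)/def2-SVP in the gas phase, and a barrier is counted from the minimum at the reactant end of the path. The calculation gives a barrier of 54.5 kcal/mol in electronic energy above the minimum at the reactant end of the path at M06-2X/def2-TZVP//B3LYP-D3(BJ)/def2-SVP in the gas phase. Changing the method is a useful check, and on this one geometry the barrier in electronic energy above the minimum at the reactant end of the path in the gas phase comes to 47.1 kcal/mol at B3LYP-D3(BJ)/def2-SVP, 55.0 kcal/mol at ωB97M-V/def2-TZVP and 54.5 kcal/mol at M06-2X/def2-TZVP. For the step as a whole the calculation gives a reaction energy of 26.2 kcal/mol in electronic energy between the minima at the two ends of the path at M06-2X/def2-TZVP//B3LYP-D3(BJ)/def2-SVP in the gas phase.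

The guesses can now be taken one at a time. On the height: the blind forecast of 42.0 kcal/mol for the barrier in electronic energy above the minimum at the reactant end of the path at M06-2X/def2-TZVP//B3LYP-D3(BJ)/def2-SVP in the gas phase came out 12.5 kcal/mol too low. On where the saddle point lies: the blind forecast that the transition state would be late does not hold: the saddle point is central. On the new bond: the blind forecast of 2.02 Å for N4-C5 at the transition state came out 0.22 Å too long. On the breaking bond: the forecast of 2.15 Å for C1-C3 came out exactly right, which counts as a hit.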